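The question is which bonds change between the labelled atoms of this reaction and what each of those atoms bears in the product. As drawn, `[CH:1]#[N+:6][S-:7].CC(=O)[C:3]1=[CH:9]CCCC1>>CC(=O)[C@@:3]12CCCC[C@@H:9]1[CH:1]=[N:6][S:7]2` has an acetyl group on C3 of the ring alkene and a single hydrogen on C9, while the other molecule carries one hydrogen on C1. The step drawn here, read from left to right, is a 1,3-dipolar cycloaddition of a nitrile sulfide to an alkene.

The nitrile sulfide, `[CH:1]#[N+:6][S-:7]`, is a chain of three heavy atoms. C1 bears its hydrogen and is triply bonded to N6, N6 carries a formal positive charge, and S7, at the other end of the chain, carries a formal negative charge. The alkene, `CC(=O)[C:3]1=[CH:9]CCCC1`, is a six-membered carbon ring with one double bond, C9-C3. C3 is bonded to the carbonyl carbon of the acetyl group and to a ring methylene. C9 is bonded to its hydrogen and to a ring methylene, and four methylene groups complete the ring.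

Each end of the chain gains a bond to one end of the double bond. C1-C9 forms, joining the hydrogen-bearing carbon of the chain to the hydrogen-bearing ring carbon. S7-C3 forms, joining the negatively charged end of the chain to the acetyl-bearing ring carbon. C9-C3 drops to a single bond. C1-N6, triple in the reactant, is drawn as a double bond in the product.

The product, `CC(=O)[C@@:3]12CCCC[C@@H:9]1[CH:1]=[N:6][S:7]2`, has a new five-membered ring of C1, N6, S7, C3 and C9, fused to the six-membered carbon ring along C9-C3. C3 now bears S7 and the acetyl group with no hydrogen, C9 bears C1 and its hydrogen, and N6 and S7 are drawn without formal charges.

In this class two molecules meet at the saddle point; level, geometries and harmonic frequencies: B3LYP-D3(BJ)/def2-SVP, gas phase; both barriers count from the separated molecules. Vibrations keep half a quantum each even at absolute zero: the zero-point energy; its change on the way to the saddle point goes into the barrier. In electronic energy 3.9 kcal/mol, with zero-point energy 5.2 kcal/mol: this reaction's correction comes to +1.3 kcal/mol. 491 reactions of the class are counted: their median correction is +1.0 kcal/mol, and four of five run from +0.7 kcal/mol to +1.3 kcal/mol. For a further reaction of the class: its electronic barrier plus 1.0 kcal/mol, margin 0.3 kcal/mol: enough in at least four of five counted reactions. Here: 4.9 kcal/mol by the sum, 5.2 kcal/mol by the calculation: 0.3 kcal/mol apart, inside the margin.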